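Picture the forecaster's first thought on seeing the structures: it pictured a four-centre exchange. Let us read what is drawn before we follow that thought. The reactant is `C=[CH:6][CH2:5][CH2:4][NH:3]N`, and it gives `[CH2:5]=[CH2:4]` and `C=[CH:6][NH:3]N`. N3 starts on C4 and ends on C6, so the bond N3-C6 forms. The bond C4-N3 breaks, and the bond C5-C6 breaks too. C4-C5 rises to a double bond and leaves as a molecule of its own. The reacting atoms N3, C4, C5 and C6 form a ring of four atoms at the transition state, and the terminal vinyl carbon stays on C6 throughout.

What did the forecaster make of that ring? The forecaster reasoned that swapping two sigma bonds around four centres is disfavoured by orbital topology. It reasoned that no wider hydrogen-transfer array would be at hand to ease the exchange, so the barrier should be very high. The forecaster thought that the vinyl group that includes C6 would help somewhat as C5-C6 stretches, and it thought that the lone pair on N3 would help as well. In the forecaster's view the penalty of the four-centre geometry would still outweigh that help.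

And the geometry? The forecaster expected the breaking bond C5-C6 to be stretched beyond a normal single bond. It expected the forming bond N3-C6 to be still long, with both bonds only partial. The forecaster reasoned that bond making and bond breaking would each stand about midway. It concluded that the transition state should be central on the path.

Now to the calculation, and you start with the geometry. At the new bond, the optimised saddle point has N3-C6 at 1.51 Å at the transition state. On this distance, the forecast of 2.05 Å for N3-C6 is 0.54 Å longer than the calculated value. For reference, the same contact ends as N3-C6 at 1.38 Å at the product end of the path.

What about the carbon-carbon bond that is cut? It starts as C5-C6 at 1.50 Å at the reactant end of the path, and the saddle point shows C5-C6 at 2.21 Å at the transition state. The forecast of 2.15 Å for C5-C6 is 0.06 Å shorter than the calculated value and counts as a hit. The third bond of the ring goes from C4-N3 at 1.45 Å at the reactant end of the path to C4-N3 at 1.57 Å at the transition state.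

Which motion carries the molecule over the top? The saddle point has a single imaginary frequency of 255i cm-1, and C5-C6 makes up 87% of the stretching of the three forming and breaking bonds in the imaginary mode.

How high is the climb? A word on conventions before the energy: what follows is electronic energy at ωB97M-V/def2-TZVP on geometries from B3LYP-D3(BJ)/def2-SVP in the gas phase wherever nothing else is named, with each barrier counted from the minimum at the reactant end of the path. The computed climb is a 79.7 kcal/mol barrier in electronic energy above the minimum at the reactant end of the path at ωB97M-V/def2-TZVP//B3LYP-D3(BJ)/def2-SVP in the gas phase. Set against that number, the blind forecast of 75.0 kcal/mol for the barrier in electronic energy above the minimum at the reactant end of the path at ωB97M-V/def2-TZVP//B3LYP-D3(BJ)/def2-SVP in the gas phase lies 4.7 kcal/mol under the calculated value.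

How far have the bonds come at the top? One more convention is needed here: the charges are IAO charges and the bond orders are of Wiberg's kind, in the IAO basis, at B3LYP-D3(BJ)/def2-SVP. In these terms N3-C6 has made 75% of its change in bond order at the transition state, and C5-C6 has made 63% of its change in bond order. Then C4-N3 has made 21% of its change in bond order. As for the sequence, along the path C5-C6 changes before C4-N3, and along the path C4-N3 lags behind N3-C6. Over the whole ring, on average the three forming and breaking bonds stand at 53% of their change in bond order at the transition state. Where does that place the saddle point on the path? The blind forecast that the transition state would be central holds: this is a central transition state.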